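How high is the barrier of this step, and does the answer depend on how we count it?

Look at the groups first, in the reaction as drawn: `CO[c:2]1[cH:8][cH:5]o[cH:9]1.CCC[CH:3]=[O:4]>>CCC[C@@H:3]1[C@H:9]2O[C@H:5]([CH:8]=[C:2]2OC)[O:4]1`. The five-membered furan ring carries a methoxy group on C2. Next to C2 stands C9, which bears a hydrogen and touches the ring oxygen. On the other side of that oxygen stands C5, which also bears a hydrogen. In the aldehyde, C3 carries the propyl chain and a double bond to O4.

As drawn, from left to right, this step is a hetero-Diels-Alder reaction of a diene with a heterodienophile.

Two bonds form, C9-C3 and C5-O4. C3-O4 drops to a single bond. In the ring, C9-C2 drops to a single bond, C8-C5 drops to a single bond, and C2-C8 rises to a double bond. The transition state is endo, with the reacting atoms in a ring of six atoms.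

What would one expect from these structures alone? The forecaster reasoned that the furan ring must give up its special stabilisation. It reasoned that the strong carbonyl pi bond should leave much less net gain in the bond bookkeeping than an all-carbon partner would. It judged the unactivated aliphatic aldehyde a poor partner. The forecaster concluded that the pair would face a hard climb and end slightly below where it started.

Now we need a convention: unless something else is named, barriers are counted from the separated molecules and given in electronic energy, in the gas phase, at ωB97M-V/def2-TZVP//B3LYP-D3(BJ)/def2-SVP. On that count the calculation gives a 20.4 kcal/mol barrier at ωB97M-V/def2-TZVP//B3LYP-D3(BJ)/def2-SVP in the gas phase, in electronic energy, above the separated molecules. The blind forecast of 29.0 kcal/mol for the barrier in electronic energy above the separated molecules at ωB97M-V/def2-TZVP//B3LYP-D3(BJ)/def2-SVP in the gas phase lies 8.6 kcal/mol over the calculated value.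

From where do we count? Two partners offer two starting points, the separated molecules and the complex they form. Taken from the second, the same saddle point carries a 22.8 kcal/mol barrier at ωB97M-V/def2-TZVP//B3LYP-D3(BJ)/def2-SVP in the gas phase, in electronic energy, above the complex of the two partners. Counted from the complex of the two partners the barrier in electronic energy at B3LYP-D3(BJ)/def2-SVP in the gas phase is 4.1 kcal/mol higher than counted from the separated molecules. The depth of the complex is no sharp number here: in a double-zeta basis close partners borrow each other's basis functions, and that lowers both the complex and the transition state by a few kcal/mol against the separated molecules.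

Next, keep the geometries and change the method. Keeping the structures of the saddle point and of the minima on both sides as B3LYP-D3(BJ)/def2-SVP gave them, the barrier in electronic energy above the separated molecules in the gas phase is 18.9 kcal/mol at B3LYP-D3(BJ)/def2-SVP, 25.5 kcal/mol at B3LYP/6-31G(d), 20.2 kcal/mol at M06-2X/6-311+G(d,p) and 20.4 kcal/mol at ωB97M-V/def2-TZVP. Take the two shifts in turn. In electronic energy in the gas phase, the change from B3LYP-D3(BJ)/def2-SVP to B3LYP/6-31G(d)//B3LYP-D3(BJ)/def2-SVP raises the barrier, counted from the separated molecules, by 6.6 kcal/mol. Next, in electronic energy in the gas phase, the change from B3LYP-D3(BJ)/def2-SVP to M06-2X/6-311+G(d,p)//B3LYP-D3(BJ)/def2-SVP raises the barrier, counted from the separated molecules, by 1.3 kcal/mol.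

Where does the step lead? The step has a -4.1 kcal/mol reaction energy at ωB97M-V/def2-TZVP//B3LYP-D3(BJ)/def2-SVP in the gas phase, in electronic energy, between the separate, relaxed molecules of the two sides. The path has a -1.7 kcal/mol reaction energy at ωB97M-V/def2-TZVP//B3LYP-D3(BJ)/def2-SVP in the gas phase, in electronic energy, between the minima at the two ends of the path. The geometry's own method gives a 4.6 kcal/mol reaction energy at B3LYP-D3(BJ)/def2-SVP in the gas phase, in electronic energy, between the minima at the two ends of the path. Concerning the end of the path, the blind forecast of -4.0 kcal/mol for the reaction energy in electronic energy between the separate, relaxed molecules of the two sides at ωB97M-V/def2-TZVP//B3LYP-D3(BJ)/def2-SVP in the gas phase lies 0.1 kcal/mol over the calculated value and counts as a hit.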